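A methyl shift. The forecaster thought that at once on seeing the two structures. I keep that thought and look at the drawings myself before I go on.

The reactant is `C[C:3](C)([C:5](N)=[C:2]=N)[CH3:1]`. The product is `[H]/N=[C:2](\[C:5](N)=[C:3](C)C)[CH3:1]`. I read the bonds one by one. C1 is a methyl carbon on C3. C3 carries two further methyl groups and is bonded to C5. C5 bears the amino group and is doubly bonded to C2. C2 is also doubly bonded to a nitrogen. In the product C1 sits on C2. So C1-C3 breaks. C1-C2 forms. C5-C2 drops to a single bond. C5-C3 rises to a double bond. The reacting atoms C1, C3, C5 and C2 form a ring of four atoms at the transition state.

Now the forecaster's reasoning, kept short. The forecaster pictured C1 bridging the carbon that it leaves and the carbon that it joins. It reasoned that the amino group on C5 should push electron density toward the emerging double bond and should stabilise the bridged arrangement. It thought that C2 would accept the methyl with its electron pair. The forecaster argued that moving a saturated carbon between neutral centres should demand much reorganisation, so the barrier should be high. The forecaster judged that a bridging methyl should be symmetric in character, so it expected a central transition state. It expected C1-C3 to be stretched only a little and C1-C2 to be somewhat the longer of the two.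

That is the forecast. Now I turn to the geometry. At the saddle point the calculation gives lengths of 2.26 Å for C1-C3 and 2.14 Å for C1-C2 at the transition state. I set the two side by side: C1-C2 at the transition state, 2.14 Å, is shorter than C1-C3, 2.26 Å.

Next I want bond orders. A word on definitions comes in here: the charges are IAO charges and the bond orders are of Wiberg's kind, in the IAO basis, at B3LYP-D3(BJ)/def2-SVP on the data set's geometries. For the bond that breaks the calculation gives a C1-C3 bond order of 0.40 at the transition state, and for the bond that forms a C1-C2 bond order of 0.44. The two framework bonds show a C5-C2 bond order of 1.39 and a C5-C3 bond order of 1.24. On how far each has come: C1-C3 has made 60% of its change in bond order, and C1-C2 has made 43% of its change in bond order. On the pair as a whole: on average the two forming and breaking bonds stand at 51% of their change in bond order. I also look at the migrating carbon, where the calculation gives a charge of -0.49 e on C1. Its two partners carry a charge of 0.10 e on C2 and a charge of 0.09 e on C3.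

Now the energies. I fix the convention: unless something else is named, an energy here is an electronic energy at B3LYP-D3/TZVP in the gas phase, and a barrier is counted from the reactant as the data set optimised it on its own. The energies are the RGD1 data set's own, at B3LYP-D3/TZVP; the set assigned the saddle point to this reaction with a trained classifier and reports no path followed from it at a DFT level; bond orders and charges are ours, at B3LYP-D3(BJ)/def2-SVP on the data set's geometries. The data set lists this step in the opposite direction: the side told here as the reactant is the one that it lists as the product, and the barrier told here is counted from the data set's own energies of the saddle point and of that side.

How high is the climb? The calculation gives a barrier in electronic energy at B3LYP-D3/TZVP in the gas phase (above the reactant as the data set optimised it on its own) that comes to 71.9 kcal/mol. What lies on the other side? The calculation gives a -14.6 kcal/mol reaction energy in electronic energy at B3LYP-D3/TZVP in the gas phase (between the molecules of the two sides, each as the data set optimised it on its own). For the way back it gives a reverse barrier of 86.5 kcal/mol in electronic energy at B3LYP-D3/TZVP in the gas phase (above the product as the data set optimised it on its own).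

I go through the verdicts item by item. On the position of the transition state: the blind forecast that the transition state would be central holds: the transition state is central. On the breaking bond: the blind forecast of 1.95 Å for C1-C3 at the transition state is 0.31 Å shorter than the calculated value. On the forming bond: the forecast of 2.15 Å for C1-C2 is 0.01 Å longer than the calculated value and counts as a hit. On the barrier: the blind forecast of 41.0 kcal/mol for the barrier in electronic energy at B3LYP-D3/TZVP in the gas phase (above the reactant as the data set optimised it on its own) lies 30.9 kcal/mol under the calculated value.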